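Bonds to make and break in `CC(C)(C)C[S:5][O:9][CH2:1][C:6]#[C:8]C>>CC(C)(C)C[S@@:5]([C:8](C)=[C:6]=[CH2:1])=[O:9]`: C8-S5 has to be made, C1-O9 has to be broken. As drawn, from left to right, this step is a [2,3]-sigmatropic rearrangement of a propargylic sulfenate to an allenyl sulfoxide.

Notes for later, starting with the reactant, `C[C:8]#[C:6][CH2:1][O:9][S:5]CC(C)(C)C`. S5 has two neighbours, both through single bonds: O9 and the methylene carbon of a neopentyl group, which is a methylene joined to a carbon that carries three methyl groups. O9 links on to C1, also a methylene carbon, and C1 is joined to C6. C6 and C8 share the triple bond. C8 carries one methyl group, which makes this an internal alkyne. Going along the chain S5, O9, C1, C6, C8, the two atoms that have to end up bonded are four bonds apart.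

Besides the two bonds named at the start, three bonds change order. C6-C1 rises to a double bond. O9-S5 rises to a double bond. C8-C6 is drawn triple on the left and double on the right. At the saddle point the reacting atoms form a ring of five atoms: S5, O9, C1, C6 and C8.

What is new in the product, `[CH2:1]=[C:6]=[C:8](C)[S@@:5](=[O:9])CC(C)(C)C`, is an allene, with C8, C6 and C1 linked by two double bonds and C1 now a terminal methylene end. S5 now bears doubly bonded O9, the neopentyl group and C8, and it is drawn with a defined configuration. C8 keeps its methyl group.

Gas phase, electronic energies, barriers from the reactant at its lowest located minimum; the geometries come from B3LYP-D3(BJ)/def2-SVP. At B3LYP/def2-SVP this step's barrier is 25.2 kcal/mol, at B3LYP-D3(BJ)/def2-SVP 23.3 kcal/mol: a move by -1.9 kcal/mol. Eight of ten of the 42 steps of its class computed alike show a move between -4.0 kcal/mol and -0.5 kcal/mol, with a median of -2.3 kcal/mol: this step lies inside that span. What to allow for on a next step of this class computed alike: 1.8 kcal/mol around the barrier at B3LYP/def2-SVP with the class's median added, as in eight of ten or more of these steps. This step's own sum, 22.9 kcal/mol, misses its barrier at B3LYP-D3(BJ)/def2-SVP by 0.4 kcal/mol: within the allowance; without the median added the miss is 1.9 kcal/mol; this step is one of the 42 steps counted.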